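`CO[C:9]([CH:1]=[CH2:7])=[CH2:5].C[N:2]=[O:4]`

What does replacing the methoxy group on C9 of `[CH2:7]=[CH:1][C:9](=[CH2:5])OC` by the cyano group of `C=CC(=C)C#N` do to the barrier of the addition to `C[N:2]=[O:4]`, and to its transition state?

As drawn, C9 is an inner carbon of the diene, bonded to C1 and to the methylene end C5, and the varied group sits on it. C5 bonds to N2 and the other methylene end, C7, bonds to O4, so C5-N2 and C7-O4 form and a ring of six atoms closes. C9-C1 rises to a double bond, while C5-C9, C1-C7 and N2-O4 each drop to a single bond. The varied group thus sits next to C5, on an atom that forms no new bond.

The forecaster reasoned that the nitroso partner would take electrons from the diene. A methoxy group on C9 should push electron density onto C5 to meet the nitrogen. A cyano group there should pull density away from C5. The forecaster concluded that the methoxy member would have the lower barrier, and it guessed a size for the gap.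

Energies are given in electronic energy at ωB97M-V/def2-TZVP//B3LYP-D3(BJ)/def2-SVP in the gas phase, unless something else is named, and a barrier is counted from the separated molecules. The blind forecast that the methoxy member would have the lower barrier does not hold: the barrier in electronic energy above the separated molecules at ωB97M-V/def2-TZVP//B3LYP-D3(BJ)/def2-SVP in the gas phase for the methoxy member, 15.1 kcal/mol, is higher than that for the cyano member, 9.6 kcal/mol. Turning to the size of the gap, the blind forecast of 4.0 kcal/mol for the gap by which the methoxy member would lie below the other, both barriers taken in electronic energy above the separated molecules at ωB97M-V/def2-TZVP//B3LYP-D3(BJ)/def2-SVP in the gas phase, came out 9.5 kcal/mol too large. Computed across the pair, the barrier in electronic energy above the separated molecules at ωB97M-V/def2-TZVP//B3LYP-D3(BJ)/def2-SVP in the gas phase of the cyano member lies 5.5 kcal/mol below that of the methoxy member.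

By bond order is meant the Wiberg bond order in the IAO basis, at B3LYP-D3(BJ)/def2-SVP. The varied group sits next to C5, and the bond to ask about next is C5-N2. In the optimised transition states, the share of its change in bond order that C5-N2 has made at the transition state of the cyano member, 37%, is smaller than that at the transition state of the methoxy member, 49%. C7-O4 is the other new bond. At C7, C7-O4 has covered 14% of the way to its product bond order at the transition state of the methoxy member, and C7-O4 has covered 9% of the way to its product bond order at the transition state of the cyano member. Within each member the two bonds can now be set against each other. At the transition state of the methoxy member, C7-O4 is less advanced than C5-N2, and C5-N2 is further along than C7-O4 at the transition state of the cyano member. For the two bonds as a pair, the mean share of their change in bond order that the two forming bonds have made at the transition state of the cyano member, 23%, is smaller than that at the transition state of the methoxy member, 31%.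

How evenly do they change? The synchronicity at the transition state of the cyano member, 0.38, is smaller than that at the transition state of the methoxy member, 0.46. Where on the path do the two saddle points lie? The transition state is early in both members.

Where does the step end? Each product carries the varied group on C9 of the new ring. The reaction energy in electronic energy between the separate, relaxed molecules of the two sides at ωB97M-V/def2-TZVP//B3LYP-D3(BJ)/def2-SVP in the gas phase for the cyano member, -36.7 kcal/mol, is lower than that for the methoxy member, -35.2 kcal/mol. A second pair of barrier values stands beside the first. In the calculation, the barrier in electronic energy above the separated molecules at B3LYP-D3(BJ)/def2-SVP in the gas phase for the cyano member, 0.6 kcal/mol, is lower than that for the methoxy member, 5.0 kcal/mol.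

Does the progress of C5-N2 go along with the barrier here? In this pair the lower barrier in electronic energy above the separated molecules at ωB97M-V/def2-TZVP//B3LYP-D3(BJ)/def2-SVP in the gas phase goes with the smaller share of its change in bond order that C5-N2 has made at the transition state.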